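`C[C@H:2]1[CH:4]=[C:3](c2cc(F)cc(F)c2)[CH2:7][C:6](=O)[O:9]1`

C7-C6 and C2-O9 are the two bonds that have to break, and no new bond forms between atoms that were apart. In the same step C7-C3, C4-C2 and O9-C6 each rise to a double bond, and C3-C4 drops to a single bond. The whole change, with labels on the reacting atoms, is `C[C@H:2]1[CH:4]=[C:3](c2cc(F)cc(F)c2)[CH2:7][C:6](=O)[O:9]1>>C/[CH:2]=[CH:4]\[C:3](c1cc(F)cc(F)c1)=[CH2:7].O=[C:6]=[O:9]`.

The reactant is `C[C@H]1C=C(c2cc(F)cc(F)c2)CC(=O)O1`, a neutral molecule with a six-membered ring of five carbons and one oxygen, joined in an ester group. With its labels it is `C[C@H:2]1[CH:4]=[C:3](c2cc(F)cc(F)c2)[CH2:7][C:6](=O)[O:9]1`. Going round the ring, O9 is bonded to C2 and to C6. C6 is the carbonyl carbon of the ester group; it carries the oxygen outside the ring and is bonded to C7, a methylene carbon. C7 is bonded to C3, and C3 is joined to C4 by the double bond of the ring. C4 carries one hydrogen and is bonded to C2, which closes the ring. C2 carries a methyl group and one hydrogen, and it is the stereogenic centre of the reactant. C3 carries the aryl group, a phenyl ring with a fluorine atom at both positions meta to its point of attachment.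

Two molecules leave the step. Carbon dioxide, `O=[C:6]=[O:9]`, holds C6, O9 and the former carbonyl oxygen. The other product is the diene `C=C(/C=C\C)c1cc(F)cc(F)c1`, labelled `C/[CH:2]=[CH:4]\[C:3](c1cc(F)cc(F)c1)=[CH2:7]`. Its four-carbon chain runs C2, C4, C3, C7. The methyl group stays on C2, which is no longer stereogenic, and the double bond at C2 is drawn with the methyl group and C3 on the same side. The aryl group stays on C3, an inner carbon of the diene, and C7 is a methylene end.

55 reactions that we have computed ourselves make up a card of this reaction's class: each, as drawn, a retro-hetero-Diels-Alder loss of carbon dioxide from a 3,6-dihydro-2-pyranone to a diene, each with a path that joins its two ends; all of them are computed here along the path that forms the new stereogenic double bond in the (Z) form, and start from a 3,6-dihydro-2-pyranone with groups at position 6 and on the double bond. Energies are electronic energies at ωB97M-V/def2-TZVP//B3LYP-D3(BJ)/def2-SVP in the gas phase; a barrier counts from the minimum at the reactant end of the path. From 42.1 kcal/mol to 50.2 kcal/mol run the middle eight tenths of the card's barriers; the median of all is 46.4 kcal/mol. How far such an estimate carries, the members show: left out in turn and given the median of the others, they are missed by 2.9 kcal/mol on the mean; for 31% of them the estimate lies within two kcal/mol. For this reaction the estimate, the median of the other members, is 46.4 kcal/mol. Computed for this reaction itself, the barrier is 49.5 kcal/mol. That lies inside the span of the card's middle eight tenths. The estimate came out 3.1 kcal/mol too low, a miss about as large as the card's mean error of 2.9 kcal/mol. At the saddle point, C7-C6 measures 1.72 Å to 1.79 Å in eight of ten of the card's reactions, 1.76 Å by the card's estimate and 1.76 Å in the calculation; C2-O9 measures 2.19 Å to 2.29 Å in eight of ten of the card's reactions, 2.25 Å by the card's estimate and 2.26 Å in the calculation. The saddle point is central, judged by how far the bond changes have come.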